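`C[C:9]1=[CH:1][CH2:2][S:5](=O)(=O)[CH2:8][CH:7]=[C:3]1C(F)F>>C/[C:9]([CH:1]=[CH2:2])=[C:3](\C(F)F)[CH:7]=[CH2:8].O=[S:5]=O`

`C[C:9]1=[CH:1][CH2:2][S:5](=O)(=O)[CH2:8][CH:7]=[C:3]1C#N>>C/[C:9]([CH:1]=[CH2:2])=[C:3](\C#N)[CH:7]=[CH2:8].O=[S:5]=O`

As drawn, from left to right, either reaction is a cheletropic loss of sulfur dioxide from a 2,7-dihydrothiepine 1,1-dioxide to a hexa-1,3,5-triene whose middle double bond is cis along the chain.

Common to the difluoromethyl member and the cyano member is the frame of the ring. Each reactant is a seven-membered ring of six carbon atoms and one sulfur atom, and the sulfur carries two oxygen atoms. Within the ring, S5 is bonded to the methylene carbons C2 and C8, double bonds stand at C1-C9 and C3-C7, and C9 carries a methyl group. In both reactions C2-S5 breaks and C8-S5 breaks; no bond forms between atoms that were apart. C1-C9 drops to a single bond and C3-C7 drops to a single bond. C2-C1 rises to a double bond, C9-C3 rises to a double bond and C7-C8 rises to a double bond. The one group that differs stands on C3: a difluoromethyl group in the difluoromethyl member, a cyano group in the cyano member. C3 is the end of neither breaking bond. One atom, C7, lies between it and C8, and two atoms, C9 and C1, lie between it and C2. The products are sulfur dioxide and an open triene with the chain C2, C1, C9, C3, C7, C8, which keeps the methyl group on C9 and the differing group on C3.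

No structure is optimised anew for the other kind of energy: geometries and harmonic frequencies are those of B3LYP-D3(BJ)/def2-SVP; for either member a barrier is the height above the reactant at its lowest located minimum; the level B3LYP-D3(BJ)/def2-SVP and the gas phase apply to every barrier here; no lower barrier is named where the two lie within 1.0 kcal/mol; for the free energies every molecule counts as an ideal gas at 1 atm and 298.15 K.

In electronic energy one finds a barrier of 23.5 kcal/mol for the difluoromethyl member and of 21.3 kcal/mol for the cyano member; the gap is 2.2 kcal/mol, and the lower barrier is the cyano member's.

The difluoromethyl member comes to a barrier of 18.8 kcal/mol in free energy, the cyano member to one of 16.4 kcal/mol, a gap of 2.4 kcal/mol with the cyano member as the lower.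

The barriers move by -4.7 kcal/mol for the difluoromethyl member and by -4.9 kcal/mol for the cyano member between electronic energy and free energy; taken as the cyano member's barrier less the difluoromethyl member's, the gap is -2.2 kcal/mol in electronic energy and -2.4 kcal/mol in free energy, a move of 0.2 kcal/mol.

Across 128 counted pairs of 92 reactions in this class, a barrier's move has a median size of 4.3 kcal/mol, a gap's move one of 0.4 kcal/mol, and eight of ten gaps move by no more than 0.8 kcal/mol; the order that is called in electronic energy, in 67 pairs, stands in free energy in 53, is turned round in none and is too close to call in 14; this pair is among those counted.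

For a further pair of this class, carry the gap over from electronic energy to free energy unchanged and allow 0.8 kcal/mol, which covers eight cases of ten; against a gap's 0.4 kcal/mol, a barrier's own median move is 4.3 kcal/mol: twice as much or more; these numbers are on the change of the kind of energy alone, not on how true the harmonic treatment is.

For this pair the gap's move is 0.2 kcal/mol: within the 0.8 kcal/mol that covers eight cases of ten; the pair's order holds: the cyano member has the lower barrier in electronic energy and in free energy.

How often such an estimate holds was counted on some computed cases of the class; for further cases it may hold less often.

On the same geometries the more reliable ωB97M-V/def2-TZVP gives electronic barriers of 40.3 kcal/mol for the difluoromethyl member and 37.7 kcal/mol for the cyano member.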